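`[F:2][C:5][F:8].CC(C)(c1ccc(Br)cc1)[C:4]#[CH:1]`

Two bonds have to be made, C5-C1 and C5-C4, in this reaction: `[F:2][C:5][F:8].CC(C)(c1ccc(Br)cc1)[C:4]#[CH:1]>>CC(C)(c1ccc(Br)cc1)[C:4]1=[CH:1][C@:5]1([F:2])[F:8]`. As drawn, from left to right, this step is an addition of a singlet carbene to an alkyne (a cyclopropene forms).

And which bonds have to be broken? None outright: every atom on the left stands on the right, two molecules become one, and nothing leaves.

What are the two molecules? The molecule with three atoms is difluorocarbene. C5 is its carbon; it carries F2 and F8 and nothing else, and it has two bonds as drawn, one to each fluorine. The other molecule is a terminal alkyne, with its triple bond between C1 and C4. C1 is the end of the chain and bears the one hydrogen of the alkyne. What sits on C4? A quaternary carbon, and that carbon bears two methyl groups and a benzene ring. The ring carries a bromine para to the point of attachment. So the two ends of the triple bond differ as drawn: one hydrogen at C1, a carbon substituent at C4. C5 attaches to both of them, and it brings F2 and F8 along.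

What is new on the right? A three-membered ring of C1, C4 and C5, in which C1-C4 is now a double bond; the new bonds C5-C1 and C5-C4 are its two other sides. C5 now bears F2, F8 and these two ring bonds, C1 still bears its hydrogen, and C4 still bears the quaternary carbon. The methyl groups, the benzene ring and its bromine stand on the right as they stood on the left.

Counted from the separated molecules; in this class two molecules meet at the saddle point; all at B3LYP-D3(BJ)/def2-SVP, geometries and harmonic frequencies too, as ideal gases at 298.15 K and 1 atm each. Added here are the changes in zero-point energy and thermal enthalpy and the entropy term, which is minus the temperature times the change in entropy. In electronic energy 4.2 kcal/mol, in free energy 16.3 kcal/mol: this reaction's correction comes to +12.1 kcal/mol. The entropy term alone comes to +11.8 kcal/mol: at the saddle point two molecules move as one unit, and free motion has turned into vibration. Over 35 counted reactions of the class: a median of +11.8 kcal/mol, +10.7 kcal/mol to +12.3 kcal/mol for four in five; here it lies inside that range. Among these reactions a correction of +11.8 kcal/mol brought the electronic barrier to the one in free energy, within a margin of 1.1 kcal/mol, in at least four cases in five. Here: 16.0 kcal/mol by the sum, 16.3 kcal/mol by the calculation: 0.3 kcal/mol apart, inside the margin. B3LYP-D3(BJ)/def2-SVP puts this step's electronic barrier too low: on the same geometries ωB97M-V/def2-TZVP gives 11.2 kcal/mol.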